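The forecaster saw the structures and the bonds that change, and it saw no number of the calculation. The reaction as drawn is `CC(C)=C(c1ccccc1)N(CCCOC(C)C)C(=O)[CH2:9][Cl:5].OCC[S-:8]>>CC(C)=C(c1ccccc1)N(CCCOC(C)C)C(=O)[CH2:9][S:8]CCO.[Cl-:5]`. As drawn, from left to right, this step is a displacement of chloride from a chloroacetamide by a thiolate. C9 is the methylene carbon between the amide carbonyl and Cl5, and S8 carries the negative charge of the hydroxyethanethiolate. C9-S8 forms and C9-Cl5 breaks.

How high should the barrier be? The forecaster judged the thiolate a strongly nucleophilic anion and chloride a decent leaving group. It reasoned that the carbonyl group next to C9 should lower the barrier through its low-lying acceptor orbital and its dipole. The forecaster thought that the hydroxyl group might hold some charge on sulfur, and that this charge would have to be partly given up. It expected the tertiary amide and its substituents to leave the back of C9 open. It reasoned from a plain methyl carbon under attack by a sulfur anion, and it expected the carbonyl group to bring the barrier down from there.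

And the two changing bonds? The forecaster expected C9-Cl5 to be stretched at the transition state. It expected C9-S8 to remain long there, compared with the same bond in the product.

Now for the calculation. Unless something else is named, an energy here is a free energy (low modes after Grimme, 1 atm) from OrbMol v2 in the gas phase and a barrier is counted from the complex of the two partners. No DFT was run here: OrbMol v2 is a neural network potential fitted to ωB97M-V/def2-TZVPD data; only one starting conformer was followed. For the step as drawn, the calculation gives a barrier of 5.3 kcal/mol. The blind forecast of 9.0 kcal/mol for the barrier came out 3.7 kcal/mol too high.

What does the transition state look like? Charges are GFN2-xTB charges and bond orders are Wiberg bond orders from GFN2-xTB, on the potential's geometries. The atoms S8, C9 and Cl5 form an angle S8-C9-Cl5 of 174° at the transition state. The two changing bonds carry a C9-S8 bond order of 0.34 at the transition state and a C9-Cl5 bond order of 0.52.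

What of the length of C9-S8? The computed structures give C9-S8 measuring 1.82 Å at the product end of the path and C9-S8 measuring 2.55 Å at the transition state. The forecast of 2.55 Å for C9-S8 came out exactly right, which counts as a hit.

And C9-Cl5? The calculation has C9-Cl5 measuring 1.83 Å at the reactant end of the path and C9-Cl5 measuring 2.15 Å at the transition state. The forecast of 2.25 Å for C9-Cl5 came out 0.10 Å too long, which counts as a hit.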